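For the step `[O-][N+:8]([O-])=[CH:2]C1OCCO1.[CH2:5]=[O:7]>>O=[N+:8]([O-])[C@@H:2](C1OCCO1)[CH2:5][O-:7]`, how high is the barrier, how long is the forming bond at the transition state and where on the path does that transition state lie? The forecaster could see the structures, the bonds that change, the level and the medium, and it could see no number of the calculation. The step drawn here, read from left to right, is an addition of a nitronate to an aldehyde, the carbon-carbon step of the Henry reaction. Partner A is `[O-][N+:8]([O-])=[CH:2]C1OCCO1`, which bears C2 and N8, and partner B is `[CH2:5]=[O:7]`, which bears C5 and O7.

Partner A carries a ring of five atoms with two oxygens, a dioxolane. That ring hangs on C2, which is double-bonded to N8. The drawing gives N8 a positive formal charge and each of its two oxygens a negative one. In partner B, C5 is double-bonded to O7 and carries two hydrogens. On the product side, C2-C5 is the new bond, C2-N8 drops to a single bond, one bond from N8 to oxygen rises to a double bond, C5-O7 drops to a single bond, and O7 bears the negative charge.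

The forecaster reasoned that C2 is a nucleophilic carbon and that its charge is spread onto the nitro group. It reasoned that drawing this density into a new bond should cost something. It expected the dioxolane ring on C2 to raise the barrier a little. It judged partner B to be an exceptionally reactive acceptor that should pull the other way. It thought the polar medium would stabilise both the developing alkoxide and the delocalised starting anion. The forecaster concluded that these effects should balance at one figure for the barrier above the complex. For C2-C5 the forecaster expected a bond partly formed and still stretched. It reasoned that the stabilisation of partner A would push toward a tighter transition state, while the reactivity of partner B would pull it toward an earlier one. The forecaster concluded that these pulls should balance and that the transition state should be central.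

Energies are given in electronic energy at ωB97M-V/def2-TZVP//B3LYP-D3(BJ)/ma-def2-SVP (with p functions on hydrogen) in a conductor-like polarizable continuum model of dimethyl sulfoxide, unless something else is named, and a barrier is counted from the complex of the two partners; the geometries were optimised in that medium too. For the effect of the medium, going from the gas phase to a conductor-like polarizable continuum model of dimethyl sulfoxide at B3LYP-D3(BJ)/ma-def2-SVP (with p functions on hydrogen), both on the geometries optimised in a conductor-like polarizable continuum model of dimethyl sulfoxide, in electronic energy, moves the barrier, counted from the complex of the two partners, by 0.3 kcal/mol, which counts as about the same. Keeping the structures of the saddle point and of the minima on both sides as B3LYP-D3(BJ)/ma-def2-SVP (with p functions on hydrogen) gave them, the barrier in electronic energy above the complex of the two partners in a conductor-like polarizable continuum model of dimethyl sulfoxide is 3.1 kcal/mol at B3LYP-D3(BJ)/ma-def2-SVP (with p functions on hydrogen), 5.4 kcal/mol at M06-2X/def2-TZVP, 1.3 kcal/mol at PBE0-D3(BJ)/def2-TZVP, 5.0 kcal/mol at ωB97X-D/def2-TZVP and 5.4 kcal/mol at ωB97M-V/def2-TZVP. The blind forecast of 10.0 kcal/mol for the barrier in electronic energy above the complex of the two partners at ωB97M-V/def2-TZVP//B3LYP-D3(BJ)/ma-def2-SVP (with p functions on hydrogen) in a conductor-like polarizable continuum model of dimethyl sulfoxide lies 4.6 kcal/mol over the calculated value. The step as a whole comes out at a -1.7 kcal/mol reaction energy in electronic energy between the minima at the two ends of the path at ωB97M-V/def2-TZVP//B3LYP-D3(BJ)/ma-def2-SVP (with p functions on hydrogen) in a conductor-like polarizable continuum model of dimethyl sulfoxide. The path runs in two stages through a single transition state, with no minimum between them.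

Turning to the geometry, the optimised structures have C2-C5 at 1.61 Å at the product end of the path and C2-C5 at 2.02 Å at the transition state. The forecast of 2.05 Å for C2-C5 is 0.03 Å longer than the calculated value and counts as a hit.

The electrons and the bond orders remain. The bond orders are of Wiberg's kind, in the IAO basis and the charges are IAO charges, at B3LYP-D3(BJ)/ma-def2-SVP (with p functions on hydrogen). As for the flow of charge, partner A has given up 0.42 e of charge at the transition state, and partner B has taken up 0.42 e of charge at the transition state. On partner A the calculation places a charge of -0.22 e on C2 at the reactant end of the path and a charge of -0.17 e on C2 at the transition state. On partner B it places a charge of 0.15 e on C5 at the reactant end of the path and a charge of 0.09 e on C5 at the transition state. The saddle point shows C2-C5 with a bond order of 0.46, C2-N8 with a bond order of 1.15 and C5-O7 with a bond order of 1.51. C2-C5 stands at 50% of its change in bond order. The blind forecast that the transition state would be central holds: the transition state is central.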